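Begin at the reactant end of the path, before any bond has started to change, and keep the whole reaction in view: `CN(C)C(=O)c1ccc[c:3]([N+:4]#[C-:8])c1>>CN(C)C(=O)c1ccc[c:3]([C:8]#[N:4])c1`. The step drawn here, read from left to right, is a rearrangement of an isocyanide to a nitrile.

Take the left-hand side of the arrow. What is the molecule? You have a six-membered benzene ring with two substituents. One is a dimethylamide group: a carbonyl carbon attached to the ring, with an oxygen on it and a nitrogen that bears two methyl groups. The other is the isocyano group, and this is where the step takes place.

Which atom holds that group to the ring? Nitrogen does. Ring carbon C3 is bonded to N4, and N4 is joined to C8 by a triple bond. Now look at the formal charges: N4 is drawn with a plus charge and C8 with a minus charge. C8 has N4 as its only neighbour, and C3 and C8 share no bond at this end of the path.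

What sits on or next to the reacting atoms? C3 belongs to the ring, and its two ring neighbours each carry a hydrogen. The dimethylamide group stands meta to C3: a single ring carbon, bearing a hydrogen, lies between C3 and the ring carbon that holds the amide. N4 and C8 carry no further group.

Now cross the arrow. What is different on the right-hand side? The ring is the same, and the dimethylamide group stands in the same place. On C3 you now find C8, and C8 is joined by a triple bond to N4, which has C8 as its only neighbour. This is a cyano group, and the formal charges are gone. The two atoms of the substituent have changed places, and the product is an isomer of the reactant.

Which bonds does that take? Count them. C3-C8 forms, giving the ring a new bond to carbon. C3-N4 breaks, and the ring loses its bond to nitrogen. N4 and C8 stay bonded to each other, with a triple bond drawn on both sides. Both changing bonds meet at C3.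

Energies are electronic, at B3LYP-D3(BJ)/def2-SVP in the gas phase, counted from the minimum at the reactant end of the path; how far a bond has come means the share made of its change in Wiberg bond order between the path's two ends. This step's barrier is 42.1 kcal/mol and its reaction energy -19.3 kcal/mol. The saddle point in numbers: C3-C8 1.64 Å (bond order 0.69) and C3-N4 1.79 Å (bond order 0.44). There the two forming and breaking bonds have come 61% of their way on the mean; in its class, 195 steps computed alike, the median is 61% and eight of ten lie between 53% and 62%: this step lies at that median. From class to class: of the 87 classes computed alike, the third whose median reaction energies are the most downhill (-107.9 kcal/mol to -31.5 kcal/mol) has its classes' saddle points at a median of 27%, the middle third 39%, the third at the uphill end (-9.5 kcal/mol to +39.7 kcal/mol) 51%; this step's class, at -19.3 kcal/mol, is of the middle third; for related steps textbooks know this direction, the more downhill the earlier the saddle point, as the Hammond postulate. In this step's class the bonds have come within 8 points of the class's median in eight of ten or more of the steps: so much to allow for on a next step of the class.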